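The ring in which the bonds change holds five atoms at the saddle point of `[CH:2]#[N+:4][NH-:6].C[Si](C)(C)OC[C:5]#[CH:8]>>C[Si](C)(C)OC[c:5]1[cH:2][n:4][nH:6][cH:8]1`: C2, N4, N6, C8 and C5. As drawn, from left to right, this step is a 1,3-dipolar cycloaddition of a nitrile imine to an alkyne. In the nitrile imine, C2 carries one hydrogen and is joined by a triple bond to N4, which bears the formal positive charge. N4 is joined in turn to N6, which bears the formal negative charge and one hydrogen. In the alkyne, C5 and C8 share the triple bond; C8 is the terminal carbon, and C5 carries the methylene group of the trimethylsilyl ether side chain. Two bonds form, C2-C5 and N6-C8, and the product is a five-membered ring that holds all five of these atoms, with the side chain on C5.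

The saddle point and the minima on both sides were optimised at B3LYP-D3(BJ)/def2-SVP; each further level below is a single point on those geometries. How high is the barrier at the level of the geometry, how far does the number differ at the other levels, and what does each level give for the reaction energy? The level is B3LYP-D3(BJ)/def2-SVP in the gas phase, the energies are given in electronic energy and a barrier is counted from the separated molecules, unless something else is named. The starting value for this step is a 3.1 kcal/mol barrier in electronic energy above the separated molecules at B3LYP-D3(BJ)/def2-SVP in the gas phase. The whole step comes out with a -111.5 kcal/mol reaction energy in electronic energy between the separate, relaxed molecules of the two sides at B3LYP-D3(BJ)/def2-SVP in the gas phase.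

Next comes a change of basis set alone. The calculation now yields a 2.0 kcal/mol barrier in electronic energy above the separated molecules at B3LYP-D3(BJ)/6-31G(d)//B3LYP-D3(BJ)/def2-SVP in the gas phase, with a -112.1 kcal/mol reaction energy in electronic energy between the separate, relaxed molecules of the two sides at B3LYP-D3(BJ)/6-31G(d)//B3LYP-D3(BJ)/def2-SVP in the gas phase. In electronic energy in the gas phase, the change from B3LYP-D3(BJ)/def2-SVP to B3LYP-D3(BJ)/6-31G(d)//B3LYP-D3(BJ)/def2-SVP lowers the barrier, counted from the separated molecules, by 1.1 kcal/mol.

Two further levels keep the basis set of the geometry and change the functional. One returns a 2.7 kcal/mol barrier in electronic energy above the separated molecules at PBE0-D3(BJ)/def2-SVP//B3LYP-D3(BJ)/def2-SVP in the gas phase, with a -122.5 kcal/mol reaction energy in electronic energy between the separate, relaxed molecules of the two sides at PBE0-D3(BJ)/def2-SVP//B3LYP-D3(BJ)/def2-SVP in the gas phase. In electronic energy in the gas phase, the change from B3LYP-D3(BJ)/def2-SVP to PBE0-D3(BJ)/def2-SVP//B3LYP-D3(BJ)/def2-SVP moves the barrier, counted from the separated molecules, by 0.4 kcal/mol: the two values count as about the same. The other returns a 5.8 kcal/mol barrier in electronic energy above the separated molecules at ωB97X-D/def2-SVP//B3LYP-D3(BJ)/def2-SVP in the gas phase, with a -120.2 kcal/mol reaction energy in electronic energy between the separate, relaxed molecules of the two sides at ωB97X-D/def2-SVP//B3LYP-D3(BJ)/def2-SVP in the gas phase. In electronic energy in the gas phase, the change from B3LYP-D3(BJ)/def2-SVP to ωB97X-D/def2-SVP//B3LYP-D3(BJ)/def2-SVP raises the barrier, counted from the separated molecules, by 2.7 kcal/mol.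

The remaining level changes functional and basis set at once. There the calculation arrives at a 5.2 kcal/mol barrier in electronic energy above the separated molecules at M06-2X/6-311+G(d,p)//B3LYP-D3(BJ)/def2-SVP in the gas phase, with a -111.3 kcal/mol reaction energy in electronic energy between the separate, relaxed molecules of the two sides at M06-2X/6-311+G(d,p)//B3LYP-D3(BJ)/def2-SVP in the gas phase. In electronic energy in the gas phase, the change from B3LYP-D3(BJ)/def2-SVP to M06-2X/6-311+G(d,p)//B3LYP-D3(BJ)/def2-SVP raises the barrier, counted from the separated molecules, by 2.1 kcal/mol.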